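What does this urea do, bond by bond, when it splits into two molecules, and how high is the barrier of that step?

Start by reading the groups on the reacting atoms off the drawing: `CC[CH2:5][NH:7][C:1](N)=O>>[H]/[N:7]=[CH:5]\CC.N[CH:1]=O`. By its class are meant the steps of two public data sets, computed anew, that share its pattern of bonds formed, broken and changed in order between the same elements.

The reactant is propylurea, a single molecule with an unbranched propyl chain and no ring. C5 is the methylene carbon of that chain which stands next to nitrogen. It carries an ethyl group, the nitrogen N7, the hydrogen H5 and one further hydrogen. N7 bears one hydrogen of its own and links C5 to C1. C1 is the carbonyl carbon of the urea, and it carries the carbonyl oxygen, an amino group and N7. The reacting atoms are therefore four: C1, N7, C5 and H5. The carbonyl oxygen, the amino group and the ethyl group stand beside them and keep their bonds to C1 and C5.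

Now count the changes. Two bonds break: C5-H5 and N7-C1. One bond forms, C1-H5, which carries H5 from carbon C5 over to carbon C1. C5-N7 rises to a double bond. At the saddle point, C1, N7, C5 and H5 make up a ring of four atoms.

Two molecules come out of the step. One is the imine `[H]/[N:7]=[CH:5]\CC`, in which C5 now bears a double bond to N7. The other is formamide, `N[CH:1]=O`, in which C1 now bears the former H5 in place of N7.

On geometries from B3LYP-D3(BJ)/def2-SVP throughout: electronic energies in the gas phase, with barriers from the minimum at the reactant end of the path. At M06-2X/def2-TZVP this step's barrier is 96.7 kcal/mol, at ωB97M-V/def2-TZVP 95.5 kcal/mol: a move by -1.2 kcal/mol. In its class, 86 steps computed alike, the same change comes to -1.1 kcal/mol in the median and to between -2.0 kcal/mol and -0.3 kcal/mol in eight of ten: this step lies inside that span. What to allow for on a next step of this class computed alike: 0.9 kcal/mol around the barrier at M06-2X/def2-TZVP with the class's median added, as in eight of ten or more of these steps. For this step too the sum came within the allowance: 95.6 kcal/mol, 0.1 kcal/mol from its barrier at ωB97M-V/def2-TZVP; without the median added the miss is 1.2 kcal/mol; this step is itself among the 86 steps counted.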